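On seeing `COC(=O)C[N+:6](=[CH2:9])[O-:8].C1CC1[CH:5]=[CH2:1]>>COC(=O)C[N:6]1[CH2:9][CH2:1][C@@H:5](C2CC2)[O:8]1`, the forecaster judged that neither molecule was strongly activated. The step drawn here, read from left to right, is a 1,3-dipolar cycloaddition of a nitrone to an alkene. Partner A is `[CH2:9]=[N+:6]([O-:8])CC(=O)OC`, which bears N6, O8 and C9, and partner B is `[CH2:1]=[CH:5]C1CC1`, which bears C1 and C5.

Read the way a synthetic chemist reads a scheme, the drawing is simple. Partner A has a methylene carbon, C9, double-bonded to a positively charged nitrogen, N6. That nitrogen also carries the negatively charged oxygen O8 and a side arm ending in a methyl ester. Partner B is a plain alkene with a bare terminal carbon, C1, and an inner carbon, C5, which carries the cyclopropyl group. In the product, C9 is joined to C1 and O8 is joined to C5, so a five-membered ring closes, with nitrogen and oxygen side by side. The two bonds that form are C9-C1 and O8-C5. C9-N6 drops to a single bond, and C1-C5 drops to a single bond.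

The forecaster reasoned that the ester arm on nitrogen would withdraw only mildly, and that the cyclopropyl group would donate weakly. The forecaster expected the main orbital contact to run from the filled orbital of partner B into the empty orbital of partner A, and it thought that this contact would give slight help. The forecaster reasoned that this slight help would set the height of the barrier. The forecaster reasoned that C9-C1 would be the shorter forming bond at the open terminal C1. It thought that O8-C5 would stay longer at the substituted C5 and would be weaker in character. The forecaster reasoned that the forming bonds would still be long and that the step would release energy, and it concluded that the saddle point would come early.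

Now the computed path. The path runs in one stage. The reacting atoms form a ring of five atoms at the transition state, and the shape is endo with respect to the cyclopropyl group. The optimised saddle point has a single imaginary frequency of 409i cm-1. Of the stretching of the two forming bonds in the imaginary mode, C9-C1 makes up 69%, and of the stretching of the two forming bonds in the imaginary mode, O8-C5 makes up 31%.

Take the carbon-carbon bond next: the structure has a C9-C1 distance of 2.13 Å at the transition state. The forecast of 2.15 Å for C9-C1 was 0.02 Å too long, which counts as a hit. The carbon-oxygen bond shows an O8-C5 distance of 2.23 Å. The forecast of 2.35 Å for O8-C5 was 0.12 Å too long, which counts as a hit. In the finished ring the two bonds come to a C9-C1 distance of 1.53 Å at the product end of the path and an O8-C5 distance of 1.42 Å.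

Charges are IAO charges and bond orders are Wiberg bond orders in the IAO basis, at B3LYP-D3(BJ)/def2-SVP. The saddle point has C9-C1 with a bond order of 0.43 at the transition state and O8-C5 with a bond order of 0.30. Around them stand C9-N6 with a bond order of 1.35, C1-C5 with a bond order of 1.51 and N6-O8 with a bond order of 1.21. C9-C1 stands at 42% of its change in bond order, and O8-C5 stands at 31% of its change in bond order. On average the two forming bonds stand at 37% of their change in bond order, with a synchronicity of 0.85 at the transition state. As to where the saddle point lies on the way from the two molecules to the ring, the blind forecast that the transition state would be early holds: the saddle point is early.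

Charge moves between the two molecules on the way up: partner B has given up 0.05 e of charge at the transition state, and partner A has taken up 0.05 e of charge at the transition state. The carbon end of partner A moves from a charge of -0.26 e on C9 at the reactant end of the path to a charge of -0.18 e on C9 at the transition state. On partner B, the inner carbon moves from a charge of -0.11 e on C5 at the reactant end of the path to a charge of -0.07 e on C5 at the transition state.

Now to the energy of the step. Unless something else is named, an energy here is an electronic energy at ωB97M-V/def2-TZVP on geometries from B3LYP-D3(BJ)/def2-SVP in the gas phase and a barrier is counted from the separated molecules. Going from the two starting molecules to the ring, the calculation gives a -38.1 kcal/mol reaction energy between the separate, relaxed molecules of the two sides, in electronic energy at ωB97M-V/def2-TZVP//B3LYP-D3(BJ)/def2-SVP in the gas phase. Swapping the surroundings is the next check. At B3LYP-D3(BJ)/def2-SVP, in electronic energy, a conductor-like polarizable continuum model of acetonitrile in place of the gas phase raises the barrier, counted from the separated molecules, by 3.9 kcal/mol. For the other liquid, at B3LYP-D3(BJ)/def2-SVP, in electronic energy, a conductor-like polarizable continuum model of toluene in place of the gas phase raises the barrier, counted from the separated molecules, by 2.1 kcal/mol.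

Last comes the climb itself. With the saddle point and the minima on both sides kept as optimised at B3LYP-D3(BJ)/def2-SVP, the barrier in electronic energy above the separated molecules in the gas phase comes to 5.3 kcal/mol at B3LYP-D3(BJ)/def2-SVP, 4.6 kcal/mol at B3LYP-D3(BJ)/6-31G(d), 7.3 kcal/mol at M06-2X/6-31G(d), 12.7 kcal/mol at M06-2X/def2-TZVP and 12.1 kcal/mol at ωB97M-V/def2-TZVP. The blind forecast of 15.0 kcal/mol for the barrier in electronic energy above the separated molecules at ωB97M-V/def2-TZVP//B3LYP-D3(BJ)/def2-SVP in the gas phase was 2.9 kcal/mol too high.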